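Bonds to make and break in `O=[C:2]=[NH:5].CN[CH:8]([NH2:9])[CH3:7]>>O=[C:2]([NH2:5])[CH3:7].[H]/[N:9]=[CH:8]/NC`: C7-C2 and N5-H9 form, C8-C7 and N9-H9 break. C8-N9 rises to a double bond and C2-N5 drops to a single bond. Reading the drawing: C8 carries the methyl carbon C7, the nitrogen N9 and a methylamino group, and C2 sits between oxygen and N5. So C7 changes partner from C8 to C2, and H9 changes partner from N9 to N5, both in the same step. C8 keeps its methylamino group.

At the saddle point the reacting atoms form a ring of six atoms: C2, N5, H9, N9, C8 and C7. The saddle point and the minima on both sides were optimised at B3LYP-D3(BJ)/def2-SVP in the gas phase. Every other level in these notes is a single point on those geometries.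

Open questions for later me: how high does this saddle point stand above the separated molecules? How far does that number differ from level to level? And what does the reaction energy come to at each level?

For these notes, unless something else is named, an energy here is an electronic energy at B3LYP-D3(BJ)/def2-SVP in the gas phase, and a barrier is counted from the separated molecules. Start with the geometry's own level. The calculation gives a barrier of 52.0 kcal/mol in electronic energy above the separated molecules at B3LYP-D3(BJ)/def2-SVP in the gas phase. With the dispersion term left off, those same geometries give a barrier of 58.6 kcal/mol in electronic energy above the separated molecules at B3LYP/def2-SVP//B3LYP-D3(BJ)/def2-SVP in the gas phase. Next come two single points with other functionals, both on one other basis set. The first of them yields a barrier of 60.0 kcal/mol in electronic energy above the separated molecules at M06-2X/def2-TZVP//B3LYP-D3(BJ)/def2-SVP in the gas phase. The second has a barrier of 60.5 kcal/mol in electronic energy above the separated molecules at ωB97M-V/def2-TZVP//B3LYP-D3(BJ)/def2-SVP in the gas phase.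

Now the two product molecules against the two reactant molecules, in the same order of levels. The geometry's own level has a reaction energy in electronic energy between the separate, relaxed molecules of the two sides at B3LYP-D3(BJ)/def2-SVP in the gas phase that comes to -9.6 kcal/mol. With the dispersion term left off again, the calculation has a reaction energy in electronic energy between the separate, relaxed molecules of the two sides at B3LYP/def2-SVP//B3LYP-D3(BJ)/def2-SVP in the gas phase that comes to -10.6 kcal/mol. The two other functionals bring a reaction energy in electronic energy between the separate, relaxed molecules of the two sides at M06-2X/def2-TZVP//B3LYP-D3(BJ)/def2-SVP in the gas phase that comes to -8.0 kcal/mol, and a reaction energy in electronic energy between the separate, relaxed molecules of the two sides at ωB97M-V/def2-TZVP//B3LYP-D3(BJ)/def2-SVP in the gas phase that comes to -8.4 kcal/mol.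

Back to the saddle point for the shifts, each taken against the geometry's own level, in that same order. Taking the dispersion term on its own, at B3LYP-D3(BJ)/def2-SVP, in electronic energy, the D3(BJ) dispersion term lowers the barrier, counted from the separated molecules, by 6.6 kcal/mol. For the first of the other functionals, going from B3LYP-D3(BJ)/def2-SVP to M06-2X/def2-TZVP//B3LYP-D3(BJ)/def2-SVP, in electronic energy in the gas phase, raises the barrier, counted from the separated molecules, by 8.0 kcal/mol. And for the second, going from B3LYP-D3(BJ)/def2-SVP to ωB97M-V/def2-TZVP//B3LYP-D3(BJ)/def2-SVP, in electronic energy in the gas phase, raises the barrier, counted from the separated molecules, by 8.6 kcal/mol.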